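The reaction as drawn is `CCC[N:4]1C[C@H:8]1C>>CCC[NH+:4]1C[C-:8]1C`, and in the reactant a propyl group sits on N4 while a methyl group and H8 sit on C8. A class here gathers steps in which the same bonds change; in this step a hydrogen-nitrogen bond forms and a carbon-hydrogen bond breaks; its fellow members are steps that start from one molecule, from two public data sets, recomputed here. Of a structure only the changing bonds, and which of them have an atom in common, decide on membership; 9 non-hydrogen atoms is the largest member's size. The reactant is a neutral, saturated molecule, an aziridine, built on a three-membered ring of N4, C8 and one methylene carbon. N4 and C8 are bonded directly to each other in that ring. N4 has three bonds, all of them to carbon: one to the propyl chain, one to the ring methylene and one to C8. It bears no hydrogen and no formal charge. C8 has four bonds, to N4, to the ring methylene, to the methyl carbon and to H8, and the drawing marks it as a stereocentre. H8 is the one atom that changes partner: C8-H8 breaks and N4-H8 forms, between two atoms that are neighbours. In the product, N4 bears the new N4-H8 bond, four bonds in all, and a formal positive charge. C8 bears three bonds, a formal negative charge and no stereo mark. The two formal charges stand on neighbouring ring atoms of a product that is neutral overall. Counted from the minimum at the reactant end of the path: electronic energies, gas phase, geometries from B3LYP-D3(BJ)/def2-SVP throughout. Between B3LYP/def2-SVP and B3LYP-D3(BJ)/def2-SVP this step's barrier moves by -0.1 kcal/mol: from 77.3 kcal/mol to 77.2 kcal/mol. Of its class 223 steps are computed alike: for them that move has a median of -0.2 kcal/mol, and eight of ten lie between -0.6 kcal/mol and +0.2 kcal/mol: this step lies inside that span. A small median move, -0.2 kcal/mol: the allowance is what to mind; the barrier at B3LYP-D3(BJ)/def2-SVP of a next step computed alike is estimated by its barrier at B3LYP/def2-SVP with the class's median added, give or take 0.4 kcal/mol: of the steps counted, eight of ten or more bear that out. Left as it stands, this step's 77.3 kcal/mol at B3LYP/def2-SVP lies 0.1 kcal/mol from its barrier at B3LYP-D3(BJ)/def2-SVP; once the median is added the distance is 0.1 kcal/mol (the sum: 77.1 kcal/mol): within the allowance. This step is one of the 223 steps counted.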